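What can be trusted before any calculation? Only the drawings, so they come first. The diene `[CH2:6]=[C:4](C)[C:9](=[CH2:5])F` is common to both reactions: C4 carries a methyl group, C9 carries fluorine, and C5 and C6 are the two methylene ends. Its partner is an aldehyde, `C[CH:8]=[O:3]` in the methyl member and `COC(=O)[CH:8]=[O:3]` in the methoxycarbonyl member, with C8 as the carbonyl carbon and O3 as the carbonyl oxygen. The one change is the group on C8. That atom gains a bond: C5-C8 forms there, and C6-O3 forms at the other end of the carbonyl. C8-O3 drops to a single bond. C5-C9 drops to a single bond, C4-C6 drops to a single bond, and C9-C4 rises to a double bond. The product `CC1=C(F)C[C@H](C)OC1` holds a ring of six atoms. So the varied group stands on an atom that gains a bond, and the drawings can take the matter no further.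

What should the change do to the barrier? The forecaster reasoned that the diene would contribute equally to both barriers and cancel in the comparison. It judged that a methyl group on C8 would leave a poor carbonyl partner. The forecaster thought that the ester group would withdraw electron density from C8 and lower the empty orbital of the carbonyl. The forecaster concluded that the methoxycarbonyl member would have the lower barrier, and it guessed a size for the gap.

Unless something else is named, an energy here is an electronic energy at ωB97M-V/def2-TZVP on geometries from B3LYP-D3(BJ)/def2-SVP in the gas phase, and a barrier is counted from the separated molecules. The blind forecast that the methoxycarbonyl member would have the lower barrier holds: the barrier in electronic energy above the separated molecules at ωB97M-V/def2-TZVP//B3LYP-D3(BJ)/def2-SVP in the gas phase for the methoxycarbonyl member, 16.9 kcal/mol, is lower than that for the methyl member, 26.0 kcal/mol. On the size of the gap, the blind forecast of 8.0 kcal/mol for the gap by which the methoxycarbonyl member would lie below the other, both barriers taken in electronic energy above the separated molecules at ωB97M-V/def2-TZVP//B3LYP-D3(BJ)/def2-SVP in the gas phase, came out 1.1 kcal/mol too small, which counts as a hit. In the calculation, the barrier in electronic energy above the separated molecules at ωB97M-V/def2-TZVP//B3LYP-D3(BJ)/def2-SVP in the gas phase of the methoxycarbonyl member lies 9.1 kcal/mol below that of the methyl member.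

A gap alone says nothing about the structures behind it, so what has to be known at the transition states? In both members the reacting atoms form a ring of six atoms there, endo in each, and s-trans for the methoxycarbonyl member. Bond orders are Wiberg bond orders in the IAO basis and charges are IAO charges, at B3LYP-D3(BJ)/def2-SVP.

The group sits on C8. What charge does that atom carry at the transition state? The charge on C8 at the transition state of the methoxycarbonyl member, 0.11 e, is more negative than that at the transition state of the methyl member, 0.18 e. And what of O3, the other carbonyl atom? The charge on O3 at the transition state of the methoxycarbonyl member, -0.43 e, is more positive than that at the transition state of the methyl member, -0.46 e.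

How far have the forming bonds come, and what of the diene ends? The two members are about the same in the mean share of their change in bond order that the two forming bonds have made, the charge on C5 and the charge on C6, all at the transition state. How evenly do C5-C8 and C6-O3 change? The methyl member shows a synchronicity of 0.83 at the transition state of the methyl member, and the methoxycarbonyl member shows a synchronicity of 0.88 at the transition state of the methoxycarbonyl member. Where on the path does the saddle point stand? The transition state is central in both members.

Where does the step end? The reaction energy in electronic energy between the separate, relaxed molecules of the two sides at ωB97M-V/def2-TZVP//B3LYP-D3(BJ)/def2-SVP in the gas phase for the methoxycarbonyl member, -32.6 kcal/mol, is lower than that for the methyl member, -27.7 kcal/mol.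

One check remains for a sceptic: what do the two barriers come to at the level of the geometries? The barrier in electronic energy above the separated molecules at B3LYP-D3(BJ)/def2-SVP in the gas phase for the methoxycarbonyl member, 10.3 kcal/mol, is lower than that for the methyl member, 20.3 kcal/mol.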